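In `COC(=O)[CH:3]=[N+:4]=[N-:6].C[C:1](C)=[N:5]C(F)(F)F>>COC(=O)[C@@H:3]1[N:4]=[N:6][N:5](C(F)(F)F)[C:1]1(C)C`, a methyl ester group and one hydrogen sit on C3, the carbon end of the diazo chain C3, N4, N6. N4, the middle atom of that chain, carries a formal positive charge, and N6, its terminal atom, a formal negative charge. In the imine, two methyl groups sit on C1 and a trifluoromethyl group sits on N5, and neither end of the double bond C1-N5 carries a hydrogen. As drawn, from left to right, this step is a 1,3-dipolar cycloaddition of a diazo compound to an imine.

Which atoms of the two molecules meet? The diazo compound joins the imine through its two chain ends, C3 and N6. C3-C1 forms as a new carbon-carbon bond, and N6-N5 forms as a new nitrogen-nitrogen bond. Two bonds form in this step, and no atom leaves either molecule.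

What becomes of the bonds already present? C3-N4 drops to a single bond, and C1-N5 drops to a single bond. N4-N6 is drawn double on both sides of the arrow. The formal charges on N4 and N6 are absent from the drawn product.

What is new in the product? It holds a ring of five atoms, with the three nitrogens N4, N6 and N5 in a row. C3 now bears its hydrogen, its ester group, N4 and C1, and it is drawn as a stereocentre. C1 bears its two methyl groups, C3 and N5. N5 bears its trifluoromethyl group, C1 and N6.

What shape does the transition state have? At the saddle point the reacting atoms form a ring of five atoms, and the ester carbonyl group is s-trans to the reacting double bond C3-N4.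

Barriers from the separated molecules, in electronic energy, in the gas phase, on geometries optimised at B3LYP-D3(BJ)/def2-SVP. 27.0 kcal/mol at B3LYP/def2-SVP, 17.4 kcal/mol at B3LYP-D3(BJ)/def2-SVP: this step's barrier moves by -9.6 kcal/mol between the two. Of its class 54 steps are computed alike: for them that move has a median of -8.5 kcal/mol, and eight of ten lie between -10.2 kcal/mol and -6.6 kcal/mol: this step lies inside that span. The barrier at B3LYP/def2-SVP with the class's median added came within 1.9 kcal/mol of the barrier at B3LYP-D3(BJ)/def2-SVP in eight of ten or more of these steps: allow for as much on a next step of the class. This step's own sum, 18.5 kcal/mol, misses its barrier at B3LYP-D3(BJ)/def2-SVP by 1.1 kcal/mol: within the allowance; taken as it is, the barrier at B3LYP/def2-SVP misses that at B3LYP-D3(BJ)/def2-SVP by 9.6 kcal/mol; this step is itself among the 54 steps counted.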